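On the reacting atoms of `CO[C:4]1=[N:5][C@@H:9](c2c(F)c(F)c(F)c(F)c2F)[CH2:3]1>>CO[C:4](/[N:5]=[CH:9]/c1c(F)c(F)c(F)c(F)c1F)=[CH2:3]`, the structures show the following groups: C4 carries a methoxy group through its oxygen, C9 carries a pentafluorophenyl group and one hydrogen, C3 is a methylene carbon with two hydrogens, and N5 carries no substituent. The reactant `COC1=N[C@@H](c2c(F)c(F)c(F)c(F)c2F)C1` is a four-membered ring of three carbons and one nitrogen, and the product `C=C(/N=C/c1c(F)c(F)c(F)c(F)c1F)OC` is an open chain. The step drawn here, read from left to right, is a four-electron ring opening of a 1-azetine.

In the reactant the ring runs from C4 to N5, on to C9, on to C3 and back to C4. C4-N5 is the double bond of the ring, while N5-C9, C3-C9 and C3-C4 are single bonds. C9 is a stereocentre as drawn, with its hydrogen, the aryl carbon, N5 and C3 around it. C4 stands between N5 and C3 and has no bond to C9.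

One bond breaks: C3-C9, which joins the methylene carbon to the carbon bearing the aryl group. No bond forms between atoms that were unconnected in the reactant. The other three ring bonds change in order. C3-C4 rises to a double bond, and the methylene carbon becomes the end of the chain, still with its two hydrogens. C4-N5 drops to a single bond. N5-C9 rises to a double bond, and C9 keeps its hydrogen and the pentafluorophenyl group. No bond to hydrogen or fluorine changes, and the methoxy group stays on C4 throughout. The product chain reads C3, C4, N5, C9, with a double bond at each end of this sequence and a single bond in the middle. C4 bears both the methoxy group and N5 on a double-bond carbon, and the N5-C9 double bond is joined directly to the pentafluorophenyl ring. The stereocentre at C9 is gone in the product.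

At B3LYP-D3(BJ)/def2-SVP in the gas phase: electronic energies, counted from the minimum at the reactant end of the path; a bond's progress is the share made of its change in Wiberg bond order between the path's two ends. The step has a barrier of 31.9 kcal/mol and a reaction energy of +2.2 kcal/mol. At the saddle point C3-C9 measures 2.17 Å (bond order 0.53). There the breaking bond has come 49% of its way; in its class, 284 steps computed alike, the median is 46% and eight of ten lie between 44% and 50%: this step lies at the upper edge of that span, within a point of its end. Cut in two at their median reaction energy, -6.2 kcal/mol, these steps part so: the more downhill half has its saddle points at a median of 45%, the other half at 47%: in this class the bonds have come less far at the saddle points of the more downhill steps; this step is of the less downhill half. Three classes computed alike, in the order of their median reaction energies, each with that median and with the median of how far the bonds have come at its saddle points: a 1,3-dipolar cycloaddition of an azomethine imine to an alkyne, 57 steps: -58.7 kcal/mol, 24%; a [2+2] cycloaddition of two ketenes to a 4-alkylidene beta-lactone (the diketene type), 251 steps: -30.8 kcal/mol, 33%; this step's class, 284 steps: -6.2 kcal/mol, 46%. On a next step of this step's class allow for 4 points to either side of the class's median: eight of ten or more of its steps lie within that; less far the more downhill that next step is.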